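How high is the barrier of this step, when one saddle point can be quoted as several different numbers?

Let us start with what is drawn: `C[Si:4](C)(C)[O:6]/[CH:3]=[CH:9]\[C:1](CC#N)=[O:5]>>C[Si:4](C)(C)[O:5]/[C:1](CC#N)=[CH:9]\[CH:3]=[O:6]`. Si4 carries three methyl groups and sits on O6. O6 sits on C3, a carbon joined by a double bond to C9. C9 is joined to C1, which carries the carbonyl oxygen O5 and a cyanomethyl group. Across the arrow, the O5-Si4 bond forms and the O6-Si4 bond breaks. C1-C9 rises to a double bond and C3-O6 rises to a double bond, while O5-C1 drops to a single bond and C9-C3 drops to a single bond. The step drawn here, read from left to right, is a 1,5-shift of a silyl group between the two oxygens of a silyl enol ether of a 1,3-dicarbonyl compound.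

From these structures one would expect silicon to be bonded briefly to both oxygens at once. The forecaster reasoned that silicon would tolerate such an arrangement readily. The forecaster judged that the cis arrangement in the reactant would place O5 near Si4. It expected the bond making and breaking at silicon to be nearly synchronous. The forecaster reasoned that the ketone carbonyl at C1 would be stronger than the aldehyde carbonyl at C3. The forecaster expected the trisubstituted double bond between C1 and C9 to favor the product slightly. It concluded that the carbonyl loss would be the larger effect and that the product would lie above the reactant.

Now to the calculation. Barriers are counted from the reactant at its lowest located minimum; unless something else is named they are given in electronic energy, in the gas phase, at ωB97M-V/def2-TZVP//B3LYP-D3(BJ)/def2-SVP. The calculation gives a 15.0 kcal/mol barrier in electronic energy above the reactant at its lowest located minimum at ωB97M-V/def2-TZVP//B3LYP-D3(BJ)/def2-SVP in the gas phase. The blind forecast of 20.0 kcal/mol for the barrier in electronic energy above the reactant at its lowest located minimum at ωB97M-V/def2-TZVP//B3LYP-D3(BJ)/def2-SVP in the gas phase lies 5.0 kcal/mol over the calculated value.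

Now we can walk through the kinds of energy. Zero-point energy comes first, with a 15.0 kcal/mol barrier in electronic energy with zero-point energy above the reactant at its lowest located minimum at ωB97M-V/def2-TZVP//B3LYP-D3(BJ)/def2-SVP in the gas phase. Going from electronic energy to electronic energy with zero-point energy at B3LYP-D3(BJ)/def2-SVP in the gas phase moves the barrier, counted from the reactant at its lowest located minimum, by 0.1 kcal/mol, which counts as about the same. Enthalpy is next, with a 14.3 kcal/mol barrier in enthalpy above the reactant at its lowest located minimum at ωB97M-V/def2-TZVP//B3LYP-D3(BJ)/def2-SVP in the gas phase. Going from electronic energy to enthalpy at B3LYP-D3(BJ)/def2-SVP in the gas phase moves the barrier, counted from the reactant at its lowest located minimum, by 0.7 kcal/mol, which counts as about the same. Free energy brings a 15.7 kcal/mol barrier in free energy (harmonic, 1 atm) above the reactant at its lowest located minimum at ωB97M-V/def2-TZVP//B3LYP-D3(BJ)/def2-SVP in the gas phase.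

The treatment of low modes after Grimme gives each vibration an entropy between that of a harmonic oscillator and that of a free rotor, the softer the vibration the closer to the rotor, while zero-point energy and enthalpy stay harmonic. With that treatment the entry is a 15.7 kcal/mol barrier in free energy (low modes after Grimme, 1 atm) above the reactant at its lowest located minimum at ωB97M-V/def2-TZVP//B3LYP-D3(BJ)/def2-SVP in the gas phase. The change of standard state yields a 15.7 kcal/mol barrier in free energy (harmonic, 1 M) above the reactant at its lowest located minimum at ωB97M-V/def2-TZVP//B3LYP-D3(BJ)/def2-SVP in the gas phase. Both changes at once yield a 15.7 kcal/mol barrier in free energy (low modes after Grimme, 1 M) above the reactant at its lowest located minimum at ωB97M-V/def2-TZVP//B3LYP-D3(BJ)/def2-SVP in the gas phase.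

A barrier also needs a starting point. The path of this step has one of its own, and from it the calculation has an 11.8 kcal/mol barrier in electronic energy above the minimum at the reactant end of the path at ωB97M-V/def2-TZVP//B3LYP-D3(BJ)/def2-SVP in the gas phase.

Where does the step lead? The path ends with a reaction energy in electronic energy between the minima at the two ends of the path at B3LYP-D3(BJ)/def2-SVP in the gas phase that comes to 1.5 kcal/mol. The step has a reaction energy in electronic energy between the minima at the two ends of the path at ωB97M-V/def2-TZVP//B3LYP-D3(BJ)/def2-SVP in the gas phase that comes to 1.0 kcal/mol. The two sides show a reaction energy in electronic energy between the separate, relaxed molecules of the two sides at ωB97M-V/def2-TZVP//B3LYP-D3(BJ)/def2-SVP in the gas phase that comes to 3.6 kcal/mol. The blind forecast of 2.0 kcal/mol for the reaction energy in electronic energy between the separate, relaxed molecules of the two sides at ωB97M-V/def2-TZVP//B3LYP-D3(BJ)/def2-SVP in the gas phase lies 1.6 kcal/mol under the calculated value and counts as a hit.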